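`COC(=O)C[C:1]#[N+:6][S-:4].c1csc([C:7]#[CH:3])c1`

What exactly changes between the two sides of this step, and what does the calculation make of it?

Look at what sits on the reacting atoms: C1 carries a methylene carbon, which in turn carries a methyl ester group, C7 carries a thiophene ring through the ring carbon next to its sulfur, and C3 carries one hydrogen. The step as drawn is `COC(=O)C[C:1]#[N+:6][S-:4].c1csc([C:7]#[CH:3])c1>>COC(=O)C[c:1]1[n:6][s:4][c:7](-c2cccs2)[cH:3]1`. The step drawn here, read from left to right, is a 1,3-dipolar cycloaddition of a nitrile sulfide to an alkyne.

Two molecules stand on the left. One, `COC(=O)C[C:1]#[N+:6][S-:4]`, is a chain that runs from the methyl ester group through the methylene carbon to C1, then by a triple bond to N6, then by a single bond to S4; N6 bears a formal positive charge and S4 a formal negative charge. The other, `[CH:3]#[C:7]c1cccs1`, is a thiophene ring with an alkyne on it: C7 is the alkyne carbon joined to the ring, and C3 is the carbon at the open end. One molecule stands on the right, `COC(=O)C[c:1]1[cH:3][c:7](-c2cccs2)[s:4][n:6]1`, and it bears no formal charges. Two bonds form, C1-C3 and S4-C7. They close a five-membered ring of C1, N6, S4, C7 and C3, which holds one nitrogen and one sulfur. No drawn bond breaks outright. C1-N6 and C3-C7, each drawn triple on the left, stand as ring bonds on the right.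

The comparison is of electronic energies in the gas phase; both levels are run on one set of geometries, from B3LYP-D3(BJ)/def2-SVP; a reaction energy is the difference between the separate, relaxed molecules of the two sides. For this step the calculation gives a reaction energy of -84.3 kcal/mol at B3LYP-D3(BJ)/def2-SVP and of -81.3 kcal/mol at B3LYP-D3(BJ)/def2-TZVP; that is a shift of +3.0 kcal/mol. In this class, with 396 steps counted, the shift has its median at +3.0 kcal/mol; +1.8 kcal/mol to +4.3 kcal/mol holds eight of ten; this step is among those counted and lies inside that span. On a further step of the class, the estimate of the reaction energy at B3LYP-D3(BJ)/def2-TZVP is the value at B3LYP-D3(BJ)/def2-SVP plus 3.0 kcal/mol, usually to within 1.3 kcal/mol, as far as that span reaches from the median; what the margin covers is the shift's spread among the counted steps, not the error of either level. Worked on this step, -84.3 kcal/mol plus 3.0 kcal/mol makes -81.3 kcal/mol: the value at B3LYP-D3(BJ)/def2-TZVP, to the tenth.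

How often such an estimate holds was counted on some computed cases of the class; for further cases it may hold less often.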